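Let us read the two molecules as they are drawn, `O[CH:5]=[O:2]` and `C[CH2:9][OH:8]`. In the acid, C5 carries a hydroxyl group and a double bond to O2. In the alcohol, C9 carries a methyl group, the hydrogen H9 and the oxygen O8, and O8 carries H8. The products are `C[CH:9]=[O:8]` and `O[CH2:5][OH:2]`.

Which bonds must change? Two hydrogens cross from the alcohol to the acid. C9-H9 breaks and H9-C5 forms. O8-H8 breaks and H8-O2 forms. Meanwhile C9-O8 rises to a double bond and C5-O2 drops to a single bond. Count the reacting atoms, C9, H9, C5, O2, H8 and O8, and you have a ring of six atoms at the transition state.

What would you expect from the drawing alone? A forecaster who saw only the structures reasoned as follows. The forecaster thought that the methyl group on C9 would ease the departure of H9. The forecaster argued that the hydroxyl group on C5 should make that carbon a poor place for H9 to land, so the carbon-to-carbon transfer should be the hard part. The forecaster judged the step to be uphill and without any catalyst, and the forecaster concluded that the barrier would be high. The forecaster reasoned that an uphill step should have a late transition state. The forecaster held that the move of H8 between the oxygens should be the easy part, so the loosening of O8-H8 was expected to come before the growth of H8-O2. The forecaster inferred that the path would therefore run in two stages, with H8 moving and H9 expected to move afterwards.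

Now walk along the path. Two conventions come before anything else: the level is B3LYP-D3(BJ)/def2-SVP in the gas phase and the energies are given in electronic energy, unless something else is named; a barrier is counted from the complex of the two partners. Also, by bond order is meant the Wiberg bond order in the IAO basis.

Where are the two hydrogens near the top? Look at each one between its old and its new partner: 51% into the stretch of the path in which the bonds change, the electronic energy at B3LYP-D3(BJ)/def2-SVP in the gas phase stands at 48.1 kcal/mol above the complex of the two partners; H9-C5 is 1.29 Å long (bond order 0.54), H8-O2 is 1.12 Å long (0.53), C9-H9 is 1.41 Å long (0.38), O8-H8 is 1.28 Å long (0.34). And where is the summit itself? The calculation says that the transition state comes at 48% of the stretch of the path in which the bonds change. On the position: the blind forecast that the transition state would be late does not hold: judged by how far the bond changes have come, the transition state is central.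

Do the two hydrogens travel apart? For the oxygen-bound one, at the transition state, H8-O2 and O8-H8 are about equally far along. Across the two transfers, O8-H8 and C9-H9 are about equally far along at the transition state. On the sequence: the blind forecast that O8-H8 would change before H8-O2 along the path stays open: the calculation does not settle it. On the shape of the path: the forecast that the path would run in two stages does not hold: the path runs in one stage.

Next, go to the product end and check how the former H9 sits on C5 and the former H8 on O2, and how distant their old partners are: 97% into the stretch of the path in which the bonds change, the electronic energy at B3LYP-D3(BJ)/def2-SVP in the gas phase stands at 35.4 kcal/mol above the complex of the two partners; H9-C5 is 1.11 Å long (bond order 0.87), H8-O2 is 0.98 Å long (0.76), C9-H9 is 1.88 Å long (0.06), O8-H8 is 1.62 Å long (0.11).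

How high is the summit? The calculation gives a 48.4 kcal/mol barrier in electronic energy above the complex of the two partners at B3LYP-D3(BJ)/def2-SVP in the gas phase. On the same geometries, the second level gives a 50.8 kcal/mol barrier in electronic energy above the complex of the two partners at ωB97M-V/def2-TZVP//B3LYP-D3(BJ)/def2-SVP in the gas phase. On the height: the blind forecast of 42.0 kcal/mol for the barrier in electronic energy above the complex of the two partners at B3LYP-D3(BJ)/def2-SVP in the gas phase came out 6.4 kcal/mol too low.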